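Read the two reactants as drawn. In `C[C:1](=O)[OH:7]` the carbon C1 carries a methyl group, a carbonyl oxygen and the hydroxyl oxygen O7. In `[H]/[N:3]=[C:6](/C)N` the carbon C6 carries a methyl group and an amino group and is double-bonded to N3, which bears one hydrogen. The product `C[C:1](=O)[C:6](C)(N)[NH:3][OH:7]` is a single molecule. In it C1 is a ketone carbon bonded to C6. C6 has four single bonds, and N3 carries the hydroxyl group.

Setting the two sides next to each other gives the list of changes. C1-C6 forms. O7-N3 forms. C1-O7 breaks. C6-N3 drops to a single bond. The four atoms C1, O7, N3 and C6 make a ring of four at the saddle point, so the hydroxyl group is handed from carbon to nitrogen while the two carbons join.

What would one say about this from the structures alone? The forecaster reasoned that C6 would have to attack a carbonyl carbon against its nature as an electrophilic centre between two nitrogens. It reasoned that O7 would be a poor leaving group on an acid with no activation beyond its own carbonyl. The forecaster thought that a four-membered arrangement would give poor overlap for all the bond changes at once. It also reasoned that the product should offer little pull, since strong bonds would be traded for a weak nitrogen-oxygen bond. On all this the forecaster expected a very high barrier. For the geometry, the forecaster argued that the acid would have to let go of its hydroxyl group before C6 could approach C1. The breaking bond was therefore expected to be stretched a good deal, and the new bond to nitrogen was expected to be long and only partly made. Of these two bonds, the forecaster expected the breaking one to be the further advanced.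

Now the saddle point itself. The calculation gives lengths of 1.87 Å for C1-C6 and 1.98 Å for O7-N3 and 1.92 Å for C1-O7 at the transition state. On the breaking bond: the forecast of 1.95 Å for C1-O7 is 0.03 Å longer than the calculated value and counts as a hit. On the new bond to nitrogen: the forecast of 1.85 Å for O7-N3 is 0.13 Å shorter than the calculated value and counts as a hit.

Lengths of different kinds of bond are awkward to set against each other, and bond orders help here. A word on terms: by bond order is meant the Wiberg bond order in the IAO basis, by charge the IAO charge, at B3LYP-D3(BJ)/def2-SVP on the data set's geometries. On how much of its change each bond has made: C1-O7 has made 62% of its change in bond order at the transition state, and O7-N3 has made 45% of its change in bond order. For the new carbon-carbon bond, C1-C6 has made 55% of its change in bond order. On the two bonds at O7: the blind forecast that C1-O7 would be further along than O7-N3 at the transition state holds: at the transition state, O7-N3 is less advanced than C1-O7. The former double bond appears as C6-N3 with a bond order of 1.29 at the transition state. Where does that place the saddle point between the two sides? By the calculation, the three forming and breaking bonds have made 54% of their change in bond order on average, and this is a central transition state.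

How is the charge spread over the ring? The calculation finds a charge of 0.44 e on C1 at the transition state and a charge of -0.60 e on O7. On the amidine side it finds a charge of -0.27 e on N3 and a charge of 0.18 e on C6.

What remains is the energy. One convention applies: unless something else is named, an energy here is an electronic energy at B3LYP-D3/TZVP in the gas phase, and a barrier is counted from the separate reactants, each as the data set optimised it on its own. The saddle point and the energies, at B3LYP-D3/TZVP, come from the RGD1 data set, which assigned the saddle point to this reaction with a trained classifier and reports no path followed from it at a DFT level; ours, on the data set's geometries, are the bond orders and charges, at B3LYP-D3(BJ)/def2-SVP. The calculation gives a barrier in electronic energy at B3LYP-D3/TZVP in the gas phase (above the separate reactants, each as the data set optimised it on its own) that comes to 86.7 kcal/mol. On that height: the blind forecast of 65.0 kcal/mol for the barrier in electronic energy at B3LYP-D3/TZVP in the gas phase (above the separate reactants, each as the data set optimised it on its own) lies 21.7 kcal/mol under the calculated value. Comparing the two sides, the calculation gives a reaction energy of 41.1 kcal/mol in electronic energy at B3LYP-D3/TZVP in the gas phase (between the molecules of the two sides, each as the data set optimised it on its own). For the way back, the calculation gives a reverse barrier of 45.5 kcal/mol in electronic energy at B3LYP-D3/TZVP in the gas phase (above the product as the data set optimised it on its own).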